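In `O=C1CC[N+:4](=[CH2:1])[N-:3]1`, a five-membered ring, the anionic nitrogen N3 is bonded to a carbonyl carbon and to the cationic nitrogen N4; N4 also bears a ring methylene group and, outside the ring, the methylene carbon C1, to which it is doubly bonded. In the alkene `COC[CH:2]=[CH2:5]`, C2 bears one hydrogen and the methoxymethyl group, while C5 is an unsubstituted methylene end. The product is `COC[C@H:2]1[CH2:1][N:4]2CCC(=O)[N:3]2[CH2:5]1`. As drawn, from left to right, this step is a 1,3-dipolar cycloaddition of an azomethine imine to an alkene. Two bonds form: C1-C2 links the outer methylene carbon to the substituted alkene carbon, and N3-C5 links the anionic nitrogen to the methylene end of the alkene. C1-N4 drops to a single bond, and C2-C5 drops to a single bond. The five atoms C1, C2, C5, N3 and N4 make up a new five-membered ring, which shares both nitrogens with the ring of the first reactant. N3 and N4 carry no formal charge in the product, and C2 is drawn there with a defined configuration. Every barrier here is an electronic energy at B3LYP-D3(BJ)/def2-SVP; nothing was optimised in a solvent model: the gas-phase geometries are kept, and the energy in such a model is computed on them as they are; barriers are heights above the separated molecules. This step has a barrier of 9.9 kcal/mol in a conductor-like polarizable continuum model of acetonitrile and one of 9.3 kcal/mol in the SMD (solvation model based on density) continuum model of acetonitrile, and the shift is -0.6 kcal/mol. In the class as counted, 247 steps, this change of model moves the barrier by -0.7 kcal/mol in the median; -1.2 kcal/mol to -0.4 kcal/mol covers eight of ten steps; this step belongs to those counted and lies within that span. If a further step of this class is in question, the estimate of the barrier in the SMD model of acetonitrile is the value in the conductor-like model of acetonitrile less 0.7 kcal/mol, plus or minus 0.5 kcal/mol (so far does the span reach from its median); such a margin leaves each model's own error aside; the margin of this class is larger than half of its median shift (0.5 kcal/mol against 0.7 kcal/mol): in eight of ten counted steps the barrier shifts the same way, by -1.2 kcal/mol at one end and -0.4 kcal/mol at the other. This step's barrier by the rule is 9.9 kcal/mol less 0.7 kcal/mol, which is 9.2 kcal/mol; the barrier computed in the SMD model of acetonitrile is 9.3 kcal/mol, a distance of 0.1 kcal/mol, inside the margin; with nothing taken off the gap would be 0.6 kcal/mol.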